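`C/[N+:3]([CH2-:4])=[CH:5]/C.COC(=O)CC[C:7]#[CH:2]`

Two bonds have to be made, C5-C7 and C4-C2, and no bond has to be broken: `C/[N+:3]([CH2-:4])=[CH:5]/C.COC(=O)CC[C:7]#[CH:2]>>COC(=O)CC[C:7]1=[CH:2][CH2:4][N:3](C)[C@@H:5]1C`. As drawn, from left to right, this step is a 1,3-dipolar cycloaddition of an azomethine ylide to an alkyne.

In the ylide, N3 is drawn with a plus sign and carries a methyl group, C4 is the methylene end with the minus sign, and C5 is the carbon double-bonded to N3, with a methyl group of its own. In the alkyne, C2 is the terminal carbon that keeps its hydrogen, and C7 is the inner carbon, which holds a chain of two methylene groups ending in the methyl ester. The pairing is fixed by the drawing: the methyl-bearing carbon C5 goes to the inner carbon C7, and the methylene end C4 goes to the terminal carbon C2. With both new bonds in place, C7, C2, C4, N3 and C5 make a five-membered ring. C5-N3 drops to a single bond, and C7-C2, triple in the alkyne, is double in the ring. N3 ends as a neutral ring nitrogen with its methyl group, and C5 is a stereocentre as drawn, with its methyl group and one hydrogen. The ester and its chain are drawn alike on both sides.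

For the numbers that come now, unless something else is named, an energy here is an electronic energy at B3LYP-D3(BJ)/def2-SVP in the gas phase and a barrier is counted from the complex of the two partners, and by bond order is meant the Wiberg bond order in the IAO basis, by charge the IAO charge.

Take C5-C7 and C4-C2 as the two distances to watch along the path. Where does the transition state lie? 29% into the stretch of the path in which the bonds change, the electronic energy at B3LYP-D3(BJ)/def2-SVP in the gas phase stands at 6.0 kcal/mol above the complex of the two partners; C5-C7 is 2.45 Å long (bond order 0.22), C4-C2 is 2.50 Å long (0.23).

How high is that barrier? In the calculation it comes out as a 6.0 kcal/mol barrier at B3LYP-D3(BJ)/def2-SVP in the gas phase, in electronic energy, above the complex of the two partners. Right beside it stands a 7.2 kcal/mol barrier at ωB97M-V/def2-TZVP//B3LYP-D3(BJ)/def2-SVP in the gas phase, in electronic energy, above the complex of the two partners.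

Is this transition state early or late? Judged by how far the bond changes have come at the transition state, 21% on average (under 40% early, over 60% late), the transition state is early; the per cent of the stretch says where it lies on the way, which is another measure. Along the path the bonds change in one stage.

Then stay with C5-C7 and C4-C2. 99% into the stretch of the path in which the bonds change, the electronic energy at B3LYP-D3(BJ)/def2-SVP in the gas phase stands at 59.2 kcal/mol below the complex of the two partners; C5-C7 is 1.60 Å long (bond order 0.94), C4-C2 is 1.60 Å long (0.97). The path goes on beyond the point at 99% of that stretch: the energy there is still 18.1 kcal/mol above the minimum at the product end of the path. For the whole step the calculation gives a -77.3 kcal/mol reaction energy at B3LYP-D3(BJ)/def2-SVP in the gas phase, in electronic energy, between the minima at the two ends of the path.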